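`CC[C:9](=[CH2:3])[O:1][B:7](C)C.[CH2:6]=[O:2]>>CC[C:9]([CH2:3][CH2:6][O:2][B:7](C)C)=[O:1]`

`C[B:7](C)[O:1][C:9](c1cccc(F)c1)=[CH2:3].[CH2:6]=[O:2]>>C[B:7](C)[O:2][CH2:6][CH2:3][C:9](c1cccc(F)c1)=[O:1]`

One class holds both reactions shown: taken from left to right as drawn, either one is an aldol addition of a boron enolate to an aldehyde over a ring of six in which boron passes from the enolate's oxygen to the aldehyde's.

A single group is changed between the two structures: C9 carries an ethyl group in the ethyl member and a 3-fluorophenyl group in the 3-fluorophenyl member. On the left-hand side of each reaction stand two molecules. One is the boron enolate, in which C9 is double-bonded to the methylene carbon C3 and single-bonded to O1, and O1 is bonded to B7, a boron atom with two methyl groups. The other is formaldehyde, with C6 double-bonded to O2. On the right-hand side stands one open-chain molecule: a ketone at C9, then C3, C6 and O2 in a row, with B7 bonded to O2. The same bonds change in both members. Two bonds form: C3-C6 and B7-O2. One breaks: O1-B7. C9-O1 rises to a double bond, while C3-C9 and O2-C6 each drop to a single bond. The changed group sits directly on C9 on both sides, and C9 is an atom at which C9-O1 and C3-C9 change. The group is attached through a methylene carbon in the ethyl member and through a ring carbon in the 3-fluorophenyl member. In that ring, the fluorine stands two ring bonds from the attachment carbon.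

One definition serves both members: right-hand side less left-hand side, taken between the separate, relaxed molecules of the two sides; only the level changes; the reaction energies stay electronic and in the gas phase; the same structures, those optimised at B3LYP-D3(BJ)/def2-SVP, are used at both levels; which member has the lower, that is the more negative, reaction energy is said only for differences above 1.0 kcal/mol.

The ethyl member's reaction energy at B3LYP-D3(BJ)/def2-SVP amounts to -37.4 kcal/mol, the 3-fluorophenyl member's to -36.7 kcal/mol; with a difference of 0.7 kcal/mol no lower member is named.

The reaction energies at ωB97M-V/def2-TZVP are -35.8 kcal/mol (the ethyl member) and -34.7 kcal/mol (the 3-fluorophenyl member); the two differ by 1.1 kcal/mol, with the ethyl member the lower.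

The difference, the 3-fluorophenyl member's reaction energy less the ethyl member's, is what a formal exchange would cost or give: the 3-fluorophenyl member's reaction forwards together with the ethyl member's backwards.

The step from B3LYP-D3(BJ)/def2-SVP to ωB97M-V/def2-TZVP changes the reaction energy of the ethyl member by +1.6 kcal/mol and that of the 3-fluorophenyl member by +2.0 kcal/mol; that takes the difference from +0.7 kcal/mol to +1.1 kcal/mol: a change of 0.4 kcal/mol.

The count for this class covers 43 pairs built from 38 reactions: signs aside, the median is 1.4 kcal/mol for a reaction energy's shift and 0.3 kcal/mol for a difference's change, and 0.8 kcal/mol bounds the change in eight pairs out of ten; a lower member can be named at B3LYP-D3(BJ)/def2-SVP in 29 pairs: at ωB97M-V/def2-TZVP the same member is lower in 27, the other in none, and the call is too close in 2; the pairs counted for the class include this pair.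

Looking ahead to the next pair of this class, take the difference as it stands at B3LYP-D3(BJ)/def2-SVP and use that value at ωB97M-V/def2-TZVP: eight pairs out of ten stay within 0.8 kcal/mol; the lower member stays the lower in 27 of 29 pairs that can be ranked; one reaction energy alone shifts by 1.4 kcal/mol in the median, at least double the 0.3 kcal/mol of a difference; the accuracy of either level is not what these counts test.

The rule, applied to this pair, misses by 0.4 kcal/mol, within the 0.8 kcal/mol allowed; at B3LYP-D3(BJ)/def2-SVP no lower member can be named, while at ωB97M-V/def2-TZVP the ethyl member lies lower.

How often such an estimate holds was counted on some computed cases of the class; for further cases it may hold less often.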